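`N#C[C:5]1=[C:8](c2ccccc2F)[C@H:3]2O[C@@H:2]1[CH:9]=[CH:4]2`

A cyano group sits on C5 and a fluorophenyl group on C8, and these two carbons share one of the drawn double bonds of `N#C[C:5]1=[C:8](c2ccccc2F)[C@@H:3]2[CH:4]=[CH:9][C@H:2]1O2`. Next to them stand the bridgehead carbons: C2 is bonded to C5, C3 is bonded to C8, each carries one hydrogen, and the ring oxygen links the two. The other double bond, C9 to C4, bears only hydrogens, with C9 bonded to C2 and C4 bonded to C3.

The step as drawn is `N#C[C:5]1=[C:8](c2ccccc2F)[C@H:3]2O[C@@H:2]1[CH:9]=[CH:4]2>>N#C[c:5]1[c:8](-c2ccccc2F)[cH:3]o[cH:2]1.[CH:4]#[CH:9]`. The step drawn here, read from left to right, is a retro-Diels-Alder loss of an alkyne from a 7-oxanorbornadiene to a furan. Two bonds break, C3-C4 and C2-C9, and C4 and C9 leave as the alkyne `C#C`. The five atoms C2, C5, C8, C3 and the oxygen stay in one ring, the furan `N#C[c:5]1[cH:2]o[cH:3][c:8]1-c1ccccc1F`, with its cyano group and its fluorophenyl group on neighbouring carbons. In that drawing C8-C5 drops to a single bond, while C3-C8 and C5-C2 gain double-bond character. Three things are open: where the transition state lies, how high it stands, and how the two breaking bonds change relative to each other.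

Throughout, the level is B3LYP-D3(BJ)/def2-SVP in the gas phase and the energies are given in electronic energy, unless something else is named; a barrier is counted from the minimum at the reactant end of the path. Here, by bond order is meant the Wiberg bond order in the IAO basis. The path has a single stage. The atoms to watch are C3 and C4 on one side of the ring, C2 and C9 on the other. 24% into the stretch of the path in which the bonds change, the electronic energy at B3LYP-D3(BJ)/def2-SVP in the gas phase stands at 23.9 kcal/mol above the minimum at the reactant end of the path; C3-C4 is 1.86 Å long (bond order 0.76), C2-C9 is 1.87 Å long (0.76).

Where does the transition state lie? The transition state comes at 54% of the stretch of the path in which the bonds change. Judged by how far the bond changes have come at the transition state, 61% on average (under 40% early, over 60% late), the transition state is late; the per cent of the stretch says where it lies on the way, which is another measure.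

How high is the saddle point? The climb to it comes out as a 39.1 kcal/mol barrier in electronic energy above the minimum at the reactant end of the path at B3LYP-D3(BJ)/def2-SVP in the gas phase. Beside that stands a 43.2 kcal/mol barrier in electronic energy above the minimum at the reactant end of the path at ωB97M-V/def2-TZVP//B3LYP-D3(BJ)/def2-SVP in the gas phase.

Do C3-C4 and C2-C9 change together, or one after the other? Along the path C3-C4 and C2-C9 change together. C3-C4 reaches half of its change at 46% of the stretch of the path in which the bonds change, and C2-C9 reaches half of its change at 47% of that stretch. C3-C4 and C2-C9 are about equally far along at the transition state.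

Beyond the saddle point, the atoms to read again are C3, C4, C2 and C9. 98% into the stretch of the path in which the bonds change, the electronic energy at B3LYP-D3(BJ)/def2-SVP in the gas phase stands at 24.4 kcal/mol above the minimum at the reactant end of the path; C3-C4 is 2.58 Å long (bond order 0.06), C2-C9 is 2.60 Å long (0.06). At 98% of that stretch the path is not yet at its end: the energy there lies 9.5 kcal/mol above the minimum at the product end of the path. For the step the calculation gives a reaction energy of 14.9 kcal/mol in electronic energy between the minima at the two ends of the path at B3LYP-D3(BJ)/def2-SVP in the gas phase.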